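Notes to self on one ring closure, structures up top: `Br[C:8](/[CH:3]=[CH:6]/CCC[CH:9]=[CH2:5])=[CH2:2]>>Br[C:8]1=[CH:3][C@@H:6]2CCC[C@@H:9]2[CH2:5][CH2:2]1`.

The forecaster's first thought on these structures was of a diene and a tethered terminal alkene that would meet inside one molecule. As drawn, from left to right, this step is an intramolecular Diels-Alder reaction.

Keep the labels straight here. The diene runs C2, C8, C3, C6, with the bromine on C8, and the terminal double bond is C9-C5. Three methylene groups link C6 to C9. C2 and C5 are the two methylene ends of the chain, and both are still methylene groups in the product. C6 and C9 each keep one hydrogen and become the two ring-fusion carbons. Two bonds form, C6-C9 and C2-C5. In the drawing, C3-C8 rises to a double bond, while C6-C3, C8-C2 and C9-C5 each drop to a single bond. The product is a six-membered ring fused to a five-membered ring, and the bromine stays on the six-membered one.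

Now the reasoning from the structures alone. The forecaster reasoned that both carbons of C6-C9 carry the short tether, and that this would force that bond into a tight arrangement. From there it expected C6-C9 to be the shorter forming bond at the transition state. The remote bond C2-C5 between the two methylene ends should trail it and stay the longer one. The forecaster judged that the bromine on C8 would touch neither forming bond. It expected that bromine to perturb the barrier only mildly. The forecaster pictured the reorganisation of the diene bonds as roughly even between the two ends of the path, and the transition state should lie central between reactant and product. The forecaster assumed that the three-methylene tether would cost some energy in the cis-fused geometry. In electronic energy the barrier should gain nothing from the two reacting ends being joined in one molecule. It expected a barrier somewhat above that of a separate diene and alkene pair.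

Now the calculation, one item at a time, and the energy convention goes down here. Unless something else is named, barriers are counted from the minimum at the reactant end of the path and given in electronic energy, in the gas phase, at ωB97M-V/def2-TZVP//B3LYP-D3(BJ)/def2-SVP.

How high is the climb? The calculation gives a barrier that comes to 23.9 kcal/mol above the minimum at the reactant end of the path, in electronic energy at ωB97M-V/def2-TZVP//B3LYP-D3(BJ)/def2-SVP in the gas phase. The blind forecast of 27.0 kcal/mol for the barrier in electronic energy above the minimum at the reactant end of the path at ωB97M-V/def2-TZVP//B3LYP-D3(BJ)/def2-SVP in the gas phase proved 3.1 kcal/mol too high. Next comes a reaction energy of -42.0 kcal/mol between the minima at the two ends of the path, in electronic energy at ωB97M-V/def2-TZVP//B3LYP-D3(BJ)/def2-SVP in the gas phase.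

What does the top of the climb look like? The optimised structure there has a single imaginary frequency of 494i cm-1, and the path has a single stage. C6-C9 makes up 40% of the stretching of the two forming bonds in the imaginary mode, and C2-C5 makes up 60% of the stretching of the two forming bonds in the imaginary mode.

Bond lengths, taking the tether side to begin with. The saddle point has a C6-C9 distance of 2.35 Å at the transition state. The forecast of 2.15 Å for C6-C9 proved 0.20 Å too short. Across the methylene ends, the same structure shows a C2-C5 distance of 2.16 Å. The forecast of 2.38 Å for C2-C5 proved 0.22 Å too long. For scale, the closed ring has a C6-C9 distance of 1.55 Å at the product end of the path and a C2-C5 distance of 1.53 Å.

How far have the bonds come? For this part, the charges are IAO charges and the bond orders are of Wiberg's kind, in the IAO basis, at B3LYP-D3(BJ)/def2-SVP. The new bonds stand at C6-C9 with a bond order of 0.30 at the transition state and C2-C5 with a bond order of 0.41. Along the diene the calculation has C3-C8 with a bond order of 1.36, C6-C3 with a bond order of 1.51 and C8-C2 with a bond order of 1.46. The terminal double bond of the tether shows C9-C5 with a bond order of 1.52.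

Charges on the four reacting carbons go in pairs, reactant beside saddle point. One methylene end has C2 with a charge of -0.30 e at the reactant end of the path and C2 with a charge of -0.26 e at the transition state. The other has C5 with a charge of -0.29 e at the reactant end of the path and C5 with a charge of -0.26 e at the transition state. Of the two ring-fusion carbons, the first pair is C6 with a charge of -0.10 e at the reactant end of the path and C6 with a charge of -0.11 e at the transition state. The second pair is C9 with a charge of -0.12 e at the reactant end of the path and C9 with a charge of -0.13 e at the transition state.

Last, the position of the saddle point along the path. C6-C9 has covered 31% of the way to its product bond order, and C2-C5 has covered 41% of the way to its product bond order. The two forming bonds have made 36% of their change in bond order on average. The blind forecast that the transition state would be central does not hold: the saddle point is early.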